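What sits on the atoms that react? The reaction as drawn is `C[C:7](=O)[CH2:2][CH2:8][C:4](N)=O>>[CH2:8]=[CH2:2].C[C:7](=O)[C:4](N)=O`. On the left, C7 is a ketone carbon: it bears a doubly bonded oxygen and a methyl group. C4 is an amide carbon: it bears a doubly bonded oxygen and the nitrogen of the amide group. Between them runs a tether of two methylene carbons, C2 on the side of C7 and C8 on the side of C4. On the right stand two molecules: ethylene, and a compound in which the ketone carbon and the amide carbon are bonded directly to each other.

Which bonds have to change can be read off as well. C2-C7 and C8-C4 break, C4-C7 forms, and C8-C2 rises to a double bond. At the transition state the reacting atoms C7, C2, C8 and C4 form a ring of four atoms. A drawing gives connections and nothing else. What it leaves open is what all this costs and in what sequence it runs.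

What would one have expected from the structures alone? The forecaster reasoned that four centres in one cyclic array would overlap poorly. It judged that such a step would rank among the most expensive rearrangements. The forecaster assumed that the ketone carbon C7 would act as the electrophilic centre. It mistakenly thought that the nitrogen lone pair would make the amide carbon C4 the nucleophilic partner, though that lone pair only makes an amide carbon less electrophilic. It pictured C4 leaning onto C7 as C2-C7 lengthened. The forecaster reasoned that carbanion-like character at C2 would be relieved by the loss of C8-C4. So C2-C7 should change before C4-C7. It expected two stages on the path: a first stage of C2-C7 cleavage and C4-C7 formation, then a second stage in which C8-C4 would let go. The forecaster reasoned that trading two single bonds for one sigma and one pi bond would cost energy. It concluded that staggered bond changes and a reaction costing energy would put the transition state late.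

Can any of this be checked? Before anything is weighed, the calculation has to say what its numbers mean. Unless something else is named, an energy here is an electronic energy at B3LYP-D3(BJ)/def2-SVP in the gas phase, and a barrier is counted from the minimum at the reactant end of the path. By bond order is meant the Wiberg bond order in the IAO basis, by charge the IAO charge.

The place to begin is the set of distances among the reacting carbons. At 1% of the stretch of the path in which the bonds change the electronic energy at B3LYP-D3(BJ)/def2-SVP in the gas phase is 34.2 kcal/mol above the minimum at the reactant end of the path, with C4-C7 at 2.40 Å (bond order 0.03), C8-C4 at 1.77 Å (0.85), C2-C7 at 1.50 Å (0.97).

How high is the top of the path? In the calculation the climb comes out as an 88.1 kcal/mol barrier in electronic energy above the minimum at the reactant end of the path at B3LYP-D3(BJ)/def2-SVP in the gas phase. Beside it stands a 90.3 kcal/mol barrier in electronic energy above the minimum at the reactant end of the path at ωB97M-V/def2-TZVP//B3LYP-D3(BJ)/def2-SVP in the gas phase. The blind forecast of 72.0 kcal/mol for the barrier in electronic energy above the minimum at the reactant end of the path at B3LYP-D3(BJ)/def2-SVP in the gas phase lies 16.1 kcal/mol under the calculated value.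

Where on the path does that top lie? The transition state comes at 52% of the stretch of the path in which the bonds change. As for its position, the blind forecast that the transition state would be late does not hold: judged by how far the bond changes have come, the transition state is central.

Do the two breaking bonds go together, or one after the other? Along the path C8-C4 changes before C2-C7. Each changing carbon-carbon bond has its own mark: C8-C4 reaches half of its change at 36% of the stretch of the path in which the bonds change, C4-C7 reaches half of its change at 49% of that stretch, and C2-C7 reaches half of its change at 59% of that stretch. The forecast that C8-C4 would let go last does not hold. The saddle point itself can be put the same question. At the transition state, C2-C7 is less advanced than C8-C4, and at the transition state, C2-C7 is less advanced than C4-C7. The sequence of the remaining pair: the blind forecast that C2-C7 would change before C4-C7 along the path has the numbers leaning against it: they put C4-C7 ahead, though not by enough on every measure for a firm call.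

How many stages does the path have? The forecast that the path would run in two stages does not hold: the path runs in one stage.

What remains is the far side of the top, and the same three distances are the ones to look at. At 98% of the stretch of the path in which the bonds change the electronic energy at B3LYP-D3(BJ)/def2-SVP in the gas phase is 48.6 kcal/mol above the minimum at the reactant end of the path, with C4-C7 at 1.58 Å (bond order 0.85), C8-C4 at 2.54 Å (0.02), C2-C7 at 2.33 Å (0.10). The point at 98% of that stretch is not the path's end: its energy stands 20.6 kcal/mol above the minimum at the product end of the path. The step carries a reaction energy in electronic energy between the minima at the two ends of the path at B3LYP-D3(BJ)/def2-SVP in the gas phase that comes to 28.0 kcal/mol.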